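`C/[C:5](=[CH:7]/[CH:9]=O)[NH:2]O`

The bonds at stake are N2-C9, C9-C7, N2-C5 and C5-C7, in the reaction `C/[C:5](=[CH:7]/[CH:9]=O)[NH:2]O>>C[C:5]#[CH:7].O=[CH:9][NH:2]O`. Sorted by what happens to the bonds, this step stands with steps that start from one molecule, from a public data set, recomputed alike, in which likewise a carbon-nitrogen bond forms, a carbon-carbon bond breaks, a carbon-nitrogen bond breaks and a carbon-carbon double bond becomes a triple bond. Of a structure only the changing bonds, and which of them have an atom in common, decide on membership; 10 non-hydrogen atoms is the largest member's size. The reactant `C/[C:5](=[CH:7]/[CH:9]=O)[NH:2]O` is an open chain built on the double bond between C5 and C7, drawn with N2 and C9 on the same side of it. C5 bears a methyl group and N2, and N2 bears one hydrogen and a hydroxy group. C7 bears one hydrogen and C9, and C9 is the carbon of a formyl group, with its own hydrogen and a double bond to oxygen. In the reactant N2 and C9 are linked only through C5 and C7. The new bond N2-C9 forms between the nitrogen and the formyl carbon, C9-C7 breaks, and N2-C5 breaks in the same step. At the saddle point N2, C5, C7 and C9 make up a ring of four atoms. One molecule gives two: C5 and C7 now share a triple bond in propyne `C#CC`, and C9 now bears N2 in the formamide `O=CNO`, whose nitrogen carries the hydroxy group. Barriers from the minimum at the reactant end of the path, in electronic energy, in the gas phase, on geometries optimised at B3LYP-D3(BJ)/def2-SVP. -1.1 kcal/mol: by so much this step's barrier moves from M06-2X/def2-TZVP, 82.9 kcal/mol, to ωB97M-V/def2-TZVP, 81.8 kcal/mol. The class's own record, 56 steps computed alike: a median move of -1.4 kcal/mol, eight of ten from -2.4 kcal/mol to -0.4 kcal/mol: this step lies inside that span. For a next step computed alike expect the barrier at ωB97M-V/def2-TZVP within 1.0 kcal/mol of its barrier at M06-2X/def2-TZVP plus the class's median: eight of ten or more of the counted steps lay inside. If nothing is added, this step's barrier at M06-2X/def2-TZVP is 1.1 kcal/mol off the one at ωB97M-V/def2-TZVP; adding the median gives 81.5 kcal/mol and leaves 0.3 kcal/mol: within the allowance. This step belongs to the 56 steps counted.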